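Tert-butyl member: `CC(C)(C)[N:4]=[N+:9]=[N-:2].C[C:6]#[C:7]Br>>CC(C)(C)[n:4]1[n:9][n:2][c:6](C)[c:7]1Br`

2-chlorophenyl member: `Clc1ccccc1[N:4]=[N+:9]=[N-:2].C[C:6]#[C:7]Br>>C[c:6]1[n:2][n:9][n:4](-c2ccccc2Cl)[c:7]1Br`

One class holds both reactions shown: taken from left to right as drawn, either one is a 1,3-dipolar cycloaddition of an azide to an alkyne.

One thing differs between the two drawings: the group on N4, a tert-butyl group in the tert-butyl member and a 2-chlorophenyl group in the 2-chlorophenyl member. Note for later: the left-hand side of each reaction holds two molecules. One is the organic azide, its chain running N4, N9, N2. The other is the alkyne, with methyl on C6 and bromine on C7. The right-hand side of each holds one molecule, a five-membered ring built from N4, N9, N2, C6 and C7. Two new bonds stand there that the left-hand side lacks: N4-C7 forms and N2-C6 forms, and these close the ring. As drawn, no atom parts from its neighbour. What is gone is the triple bond between C7 and C6, along with the azide chain and its formal charges on N9 and N2; C7-C6 and N9-N2 are ring bonds on the right. The changed group sits directly on N4, an atom whose bonds change: on the azide end at the left, on the ring nitrogen bonded to C7 at the right. The chlorine is on the aryl carbon next to the carbon bonded to N4.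

The four numbers rest on the structures optimised at B3LYP-D3(BJ)/def2-SVP; the four reaction energies are electronic energies, computed for the gas phase; lower means more negative or less positive, and a lower member is named only where the two differ by more than 1.0 kcal/mol; one definition serves both members: right-hand side less left-hand side, taken between the separate, relaxed molecules of the two sides. The tert-butyl member has a reaction energy of -73.3 kcal/mol at B3LYP-D3(BJ)/def2-SVP, the 2-chlorophenyl member one of -71.8 kcal/mol; the difference comes to 1.5 kcal/mol, and the lower value belongs to the tert-butyl member. For the reaction energy at ωB97M-V/def2-TZVP the calculation returns -73.9 kcal/mol for the tert-butyl member and -74.9 kcal/mol for the 2-chlorophenyl member, 1.0 kcal/mol from each other: no lower member is named. The 2-chlorophenyl member's reaction energy less the tert-butyl member's equals the energy of an exchange on paper, in which the 2-chlorophenyl member's reaction runs forwards and the tert-butyl member's backwards. From B3LYP-D3(BJ)/def2-SVP to ωB97M-V/def2-TZVP, -0.6 kcal/mol is the shift of the tert-butyl member's reaction energy and -3.1 kcal/mol that of the 2-chlorophenyl member's; the difference between the two changes by 2.5 kcal/mol, from +1.5 kcal/mol to -1.0 kcal/mol. The count for this class covers 420 pairs built from 327 reactions: this change of level shifts a reaction energy by 0.6 kcal/mol and the difference within a pair by 0.4 kcal/mol, median sizes; in eight pairs out of ten the difference changes by at most 0.8 kcal/mol; 264 pairs can be ranked at B3LYP-D3(BJ)/def2-SVP, and at ωB97M-V/def2-TZVP the ranking is unchanged in 237, reversed in none and lost, as too close, in 27; that count includes this pair. For a pair of the class that was not counted, carry the difference at B3LYP-D3(BJ)/def2-SVP over unchanged; eight times out of ten the difference at ωB97M-V/def2-TZVP lies within 0.8 kcal/mol of that; of the 264 ranked pairs the ranking survives in 237; for a single reaction energy the median shift is 0.6 kcal/mol, above the difference's 0.4 kcal/mol yet under two times that; whether either level is right in itself, these counts do not say. This pair's own difference changes by 2.5 kcal/mol between the two settings, outside the rule's 0.8 kcal/mol; and a ranking is possible at B3LYP-D3(BJ)/def2-SVP (the tert-butyl member lower) but not at ωB97M-V/def2-TZVP.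

How often such an estimate holds was counted on some computed cases of the class; for further cases it may hold less often.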